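The bonds to be made and broken are read off `c1ccc(CCC[S@H+:4][SiH2-:2])cc1>>c1ccc(CCC[S:4][SiH3:2])cc1`: Si2-H4 forms, S4-H4 breaks. The step drawn here, read from left to right, is a shift of a hydrogen from sulfur to silicon in the Lewis adduct of a silylene with a single thiol molecule, the second half of the insertion into the S-H bond, computed in the gas phase. In the reactant `[SiH2-:2][SH+:4]CCCc1ccccc1`, S4 carries three bonds: one to Si2, one to H4 and one to the end carbon of a chain of three methylene groups, the other end of which is attached to a phenyl ring of six carbons. S4 bears a formal positive charge, and H4 is the one hydrogen on it. Si2, the neighbour of S4, bears a formal negative charge and holds two hydrogens beside its bond to S4, which gives that atom three bonds. The product `[SiH3:2][S:4]CCCc1ccccc1` has neutral atoms throughout: S4 has two bonds, to Si2 and to the chain, and Si2 has four, three to hydrogen, the former H4 among them, and one to S4. A barrier is counted from the reactant at its lowest located minimum; the structures are the gas-phase ones throughout, and a solvent model is laid on them in single-point calculations; one level serves throughout, B3LYP-D3(BJ)/def2-SVP, and the energies are electronic. For this step a barrier of 15.4 kcal/mol in the gas phase stands beside one of 20.4 kcal/mol in a conductor-like polarizable continuum model of acetonitrile; the shift with the change of medium is +5.0 kcal/mol. Among the steps counted for the class, 141 in all, the barrier shifts by a median of +3.7 kcal/mol, in eight of ten steps by +2.8 kcal/mol to +4.6 kcal/mol; this step is one of the counted; it lies above that span. If a further step of this class is in question, to get the barrier in the conductor-like model of acetonitrile, add 3.7 kcal/mol to the one in the gas phase; the margin that goes with the estimate is 0.9 kcal/mol, the span's greatest distance from the median; no error of a continuum model is in that margin, only the spread of the shift. With this step's own numbers the rule reads 15.4 kcal/mol plus 3.7 kcal/mol, or 19.1 kcal/mol, while the conductor-like model of acetonitrile gives 20.4 kcal/mol, and that leaves 1.3 kcal/mol, outside the margin; the barrier in the gas phase, left as it is, lies 5.0 kcal/mol from the value computed in the conductor-like model of acetonitrile.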